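Take this step as your case: `CC(=O)[C:5]#[N+:9][S-:8].O=S(=O)(c1ccc(Cl)cc1)[C:2]#[N:7]>>CC(=O)[c:5]1[n:9][s:8][c:2](S(=O)(=O)c2ccc(Cl)cc2)[n:7]1`. The step drawn here, read from left to right, is a 1,3-dipolar cycloaddition of a nitrile sulfide to a cyano group.

Which bonds have to be made, and which have to go? You have to make C5-N7 and S8-C2, two new bonds, each joining an atom of one molecule to an atom of the other. The carbon end of the nitrile sulfide, C5, takes the nitrogen of the cyano group, N7, and the sulfur end, S8, takes the cyano carbon, C2. Is any pair of bonded atoms pulled apart? No: every pair bonded on the left is still bonded on the right. What is gone is the triple bond between C5 and N9 and the triple bond between N7 and C2; each of these two pairs ends as a bond of the new ring.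

What do you start from? One molecule is an open chain: C5 carries an acetyl group and is triply bonded to N9, with S8 at the end of the chain, a formal plus charge on N9 and a formal minus charge on S8. In the other molecule, C2 of the cyano group is bonded to a sulfonyl sulfur, and that sulfur bears a chlorophenyl ring, with the chlorine para to the sulfur. And what do you end with? The product carries no formal charges, and it is one molecule: a five-membered ring running C5, N9, S8, C2, N7 and back to C5.

The level is B3LYP-D3(BJ)/def2-SVP in the gas phase, for geometries and harmonic frequencies too; a reaction energy here is the product side's energy less the reactant side's, taken between the separate, relaxed molecules of the two sides; the class is one in which two molecules become one; free energies are for ideal gases at 298.15 K, each species at 1 atm. This step's reaction energy: -62.1 kcal/mol in electronic energy, -44.7 kcal/mol in free energy; the correction is +17.4 kcal/mol. Two molecules end as one, so free motion has turned into vibration: the entropy term alone comes to +15.0 kcal/mol; zero-point energy and thermal enthalpy make up the other +2.4 kcal/mol of the correction. For the 22,021 computed steps of whatever class in which two molecules become one, the largest with 28 non-hydrogen atoms, the median of the corrections is +18.1 kcal/mol and four in five fall between +16.1 kcal/mol and +19.7 kcal/mol; without a class to go by, the estimate is the electronic reaction energy plus 18.1 kcal/mol, give or take 2.0 kcal/mol. That count is mostly of cycloadditions, though, and a whole class of any kind can lie outside its margin, often at about 15 kcal/mol. Counting this class alone, 61 steps give a median correction of +17.4 kcal/mol, four in five between +16.4 kcal/mol and +18.3 kcal/mol; this step lies inside that range. Knowing the class sharpens the estimate: add 17.4 kcal/mol to the electronic reaction energy of a further step to reach the one in free energy, margin 1.0 kcal/mol, as far as that range reaches from the median; a margin here is on the correction alone, not on the reaction energy's own accuracy. On this step the coarser rule gives -44.0 kcal/mol against -44.7 kcal/mol computed: 0.7 kcal/mol apart, inside the coarser rule's margin of 2.0 kcal/mol. With the class's median, -62.1 kcal/mol plus 17.4 kcal/mol, the estimate for this step, -44.7 kcal/mol, meets the computed value to the tenth; on this step the class's rule is the closer of the two.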